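Which groups sit on the atoms that have to react? In the ylide `C/[N+:5]([CH2-:3])=[CH:7]/C`, N5 carries a methyl group and stands between two carbons. C3 is a bare methylene end, and C7 carries one methyl group. In the alkyne `C[C:1]#[C:9]c1ccoc1`, C1 carries a methyl group and C9 carries the furan ring. Each partner therefore has two unlike ends, and two pairings are open.

Which bonds does each pairing make? Path 1 is drawn as `C/[N+:5]([CH2-:3])=[CH:7]/C.C[C:1]#[C:9]c1ccoc1>>C[N:5]1[CH2:3][C:9](c2ccoc2)=[C:1](C)[C@@H:7]1C`: C7-C1 and C3-C9 form. Path 2 is drawn as `C/[N+:5]([CH2-:3])=[CH:7]/C.C[C:1]#[C:9]c1ccoc1>>C[N:5]1[CH2:3][C:1](C)=[C:9](c2ccoc2)[C@H:7]1C`: C7-C9 and C3-C1 form. On each path two bonds form, and C7-N5 drops to a single bond. C1-C9 is drawn as a double bond in each product, inside a ring of five atoms. The two products differ in where the groups end up. On path 1 the furan-bearing C9 is bonded to the methylene carbon C3, and on path 2 it is bonded to C7, the carbon with the methyl group.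

What can the drawings alone say about the two barriers? The forecaster reasoned that the methyl group on C7 would push orbital amplitude toward C3 and would leave C3 the more nucleophilic end. It reasoned that the furan ring would concentrate the empty-orbital amplitude on the remote carbon C1. The forecaster argued that both lines would lead to the pairing of C3 with C1 on path 2. Path 2 would also bring the furan ring on C9 close to C7, but the forecaster judged that a flat ring could rotate out of the way. The forecaster expected that path 2 would have the lower barrier.

What follows is electronic energy at ωB97M-V/def2-TZVP on geometries from B3LYP-D3(BJ)/def2-SVP in the gas phase, with each barrier counted from the separated molecules, wherever nothing else is named. On the two barriers: the blind forecast that path 2 would have the lower barrier does not hold: the barrier in electronic energy above the separated molecules at ωB97M-V/def2-TZVP//B3LYP-D3(BJ)/def2-SVP in the gas phase on path 2, 4.1 kcal/mol, and that on path 1, 4.2 kcal/mol, are about the same.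

A barrier by itself leaves open what the structure at the top looks like. One convention comes in here: the charges are IAO charges and the bond orders are of Wiberg's kind, in the IAO basis, at B3LYP-D3(BJ)/def2-SVP. How long are the two new bonds at each saddle point? In the calculation, C3-C9 at the transition state of path 1, 2.54 Å, is longer than C7-C1, 2.40 Å. On the other path, C3-C1 at the transition state of path 2, 2.36 Å, is shorter than C7-C9, 2.55 Å. Where on the reaction path do these structures lie? The transition state is early in both paths.

Can the two barriers be ranked at all? The barrier in electronic energy above the separated molecules at ωB97M-V/def2-TZVP//B3LYP-D3(BJ)/def2-SVP in the gas phase of path 1 and that of path 2 lie 0.1 kcal/mol apart, which counts as about the same. Can a ranking stand on a gap of that size? Path 2 and path 1 lie too close to name a winner.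

Do the two saddle points differ in where the charge sits? The methylene end of the ylide comes first: the charge on C3 at the transition state of path 2, -0.32 e, and that at the transition state of path 1, -0.30 e, are about the same. What of the other ylide end? The charge on C7 at the transition state of path 2, -0.10 e, is more positive than that at the transition state of path 1, -0.13 e. The alkyne carbons remain. The calculation assigns a charge of -0.07 e on C1 at the transition state of path 1 and a charge of -0.11 e on C9. Next come a charge of -0.12 e on C9 at the transition state of path 2 and a charge of -0.06 e on C1.

And the two products, set against the starting molecules? The reaction energy in electronic energy between the separate, relaxed molecules of the two sides at ωB97M-V/def2-TZVP//B3LYP-D3(BJ)/def2-SVP in the gas phase on path 2, -83.9 kcal/mol, and that on path 1, -83.8 kcal/mol, are about the same. The last thing to ask for is a second energy for the same structures: the barrier in electronic energy above the separated molecules at B3LYP-D3(BJ)/def2-SVP in the gas phase on path 2, 0.9 kcal/mol, and that on path 1, 1.4 kcal/mol, are about the same.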